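An azide group on a ring carbon and a pyridine ring on the neighbouring alkene carbon stand next to the reacting atoms of `c1cc([C:6]2=[CH:4]CCC[C@H:7]2[N:3]=[N+:8]=[N-:1])ccn1>>c1cc([C:6]2=[CH:7]CCC[C@@H:4]2[N:1]=[N+:8]=[N-:3])ccn1`. The step drawn here, read from left to right, is a [3,3]-sigmatropic shift of an allylic azide (Winstein rearrangement). The two sides of this step are mirror images of one molecule, which a drawing without stereo marks does not show: the step is degenerate. Each side of the step holds one molecule. The reactant, `[N-:1]=[N+:8]=[N:3][C@@H:7]1CCC[CH:4]=[C:6]1c1ccncc1`, is a cyclohexene with the azide group at C7, the ring carbon attached to N3. N8 is the central, formally positive nitrogen of that group, and N1 is its terminal, formally negative nitrogen. The product, `[N-:3]=[N+:8]=[N:1][C@H:4]1CCC[CH:7]=[C:6]1c1ccncc1`, is likewise a cyclohexene with an azide group, here at C4, the ring carbon attached to N1; N3 is the terminal, formally negative nitrogen on this side. The carbocycle of each molecule has six ring atoms. The pyridine ring stands on C6, the middle carbon of the three-carbon unit C4, C6, C7, and joins the carbocycle through the carbon opposite the pyridine nitrogen. C4 is the alkene carbon with one hydrogen in the reactant, and C7 is the alkene carbon with one hydrogen in the product. N1-C4 is the new bond on the product side, and it joins the two ends of the chain N1, N8, N3, C7, C6, C4. N3-C7 is gone on the product side. C6-C4 drops to a single bond, and C7-C6 rises to a double bond. Everything here is at B3LYP-D3(BJ)/def2-SVP in the gas phase, the geometries and harmonic frequencies too; in this class one molecule becomes another; both reaction energies are differences between the reactant and the product, each at its lowest located minimum, product side less reactant side. A correction of -0.2 kcal/mol leads from this step's reaction energy of 0.7 kcal/mol in electronic energy to 0.5 kcal/mol with zero-point energy. Every vibration keeps some energy even at absolute zero, its zero-point energy; no molecule is gained or lost here, so the correction reflects stiffer or softer vibrations, not more or fewer of them. For the 14,077 computed steps of whatever class in which one molecule becomes another, the largest with 26 non-hydrogen atoms, the median of the corrections is 0.0 kcal/mol and four in five fall between -0.9 kcal/mol and +1.8 kcal/mol; so a step of no known class is estimated by its electronic reaction energy unchanged, with 1.8 kcal/mol as the margin. Set apart as this class, 108 counted steps show a median correction of -0.5 kcal/mol, with -0.9 kcal/mol to -0.3 kcal/mol for four in five; the step told here stands over that range. The class's rule gives a further step's reaction energy with zero-point energy as its electronic reaction energy less 0.5 kcal/mol, give or take 0.4 kcal/mol, as far as that range reaches from the median; a margin here is on the correction alone, not on the reaction energy's own accuracy. Worked on this step, the rule by the count of molecules keeps 0.7 kcal/mol; computed: 0.5 kcal/mol; 0.2 kcal/mol apart, inside the count's margin of 1.8 kcal/mol. The class's rule yields 0.7 kcal/mol less 0.5 kcal/mol, that is 0.2 kcal/mol, and leaves 0.3 kcal/mol to the computed 0.5 kcal/mol: inside the class's margin of 0.4 kcal/mol; the nearer estimate is the coarser one; a step beyond the end of the class's range that lies nearer the median can still lie inside the class's margin, which is that range's longer side.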